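Which barrier does the step `CO[C@@H:8]1[CH:9]=[C:3](Oc2ccccc2)[C:7]1=O>>CO/[CH:8]=[CH:9]\[C:3](Oc1ccccc1)=[C:7]=O` face, how long is C7-C8 at its transition state, and how far along the path does that state stand?

On sight of these structures the forecaster reasoned that hydrogen and methoxy on C8 should rotate, one inward and the other outward, as the ring opens. As drawn, from left to right, this step is an electrocyclic ring opening of a cyclobutenone to a vinylketene. As drawn, C7-C8 breaks, C9-C8 rises to a double bond, C3-C9 drops to a single bond and C7-C3 rises to a double bond. The methoxy group stands on C8 and the phenoxy group on C3.

The forecaster inferred from the drawn product that the methoxy group would turn inward, toward the ketene carbon and its oxygen. It argued that a strong lone-pair donor should prefer to turn outward, where its filled orbital could mix with the developing pi system. The forecaster expected an inward turn to push that orbital against the electrons of the breaking bond and the ketene oxygen, and it reasoned that this would cost energy. The barrier should therefore be raised by that penalty. The forecaster thought the phenoxy group on C3 would help delocalize charge building there, and it expected this to offset a little of the penalty but leave the rest standing. The forecaster judged the opening to be roughly thermoneutral to mildly uphill. It reasoned that the gain from opening the ring should be balanced against the loss of a stable carbonyl in favour of a ketene. The forecaster concluded that the transition state should be central, with C7-C8 stretched and the rotation partly complete.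

Now the energies. The level is ωB97M-V/def2-TZVP//B3LYP-D3(BJ)/def2-SVP in the gas phase and the energies are given in electronic energy, unless something else is named; a barrier is counted from the minimum at the reactant end of the path. The ring opening carries a 4.5 kcal/mol reaction energy in electronic energy between the minima at the two ends of the path at ωB97M-V/def2-TZVP//B3LYP-D3(BJ)/def2-SVP in the gas phase. The climb comes out as a 39.1 kcal/mol barrier in electronic energy above the minimum at the reactant end of the path at ωB97M-V/def2-TZVP//B3LYP-D3(BJ)/def2-SVP in the gas phase. The blind forecast of 33.0 kcal/mol for the barrier in electronic energy above the minimum at the reactant end of the path at ωB97M-V/def2-TZVP//B3LYP-D3(BJ)/def2-SVP in the gas phase lies 6.1 kcal/mol under the calculated value. The path runs in one stage.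

Next, the breaking bond. The path starts from a C7-C8 distance of 1.57 Å at the reactant end of the path and reaches a C7-C8 distance of 2.16 Å at the transition state. The forecast of 2.12 Å for C7-C8 is 0.04 Å shorter than the calculated value and counts as a hit.

Bonding at the saddle point needs a measure. By bond order is meant the Wiberg bond order in the IAO basis, by charge the IAO charge, at B3LYP-D3(BJ)/def2-SVP. The breaking bond shows a C7-C8 bond order of 0.37 at the transition state, and C7-C8 stands at 63% of its change in bond order. For the remaining bonds the calculation has a C7-C3 bond order of 1.27, a C9-C8 bond order of 1.34 and a C3-C9 bond order of 1.37. The blind forecast that the transition state would be central does not hold: this is a late transition state.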